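`[H]/N=C1\C[N:3]=[CH:6]N1`

Note to self, start with the drawing: C6 carries H6 and sits between N3 and a ring nitrogen that bears its own hydrogen, and the other neighbour of N3 is a methylene carbon. The step as drawn: `[H]/N=C1\C[N:3]=[CH:6]N1>>[H]/N=C1\C[NH+:3]=[C-:6]N1`. A hydrogen-nitrogen bond forms and a carbon-hydrogen bond breaks: this pattern the step shares with the other members of its class, steps that start from one molecule, all from two public data sets, all recomputed at one level. In the steps of one class the same bonds change and the same ones share an atom; the members have at most 9 non-hydrogen atoms. The reactant `[H]/N=C1\C[N:3]=[CH:6]N1` is a neutral molecule with one ring of five atoms, three carbons and two nitrogens. The methylene carbon is joined to a ring carbon that carries an exocyclic imine, whose nitrogen bears one hydrogen, and that same ring carbon closes the ring through the ring nitrogen on C6. N3 and C6 are joined by a double bond, and N3 bears no hydrogen at all. H6 is the only hydrogen on C6. In this step N3-H6 forms and C6-H6 breaks. The two atoms that exchange H6 are directly bonded to each other. At the saddle point N3, C6 and H6 form a ring of three atoms. What is new in the product `[H]/N=C1\C[NH+:3]=[C-:6]N1` is the former H6 on N3, which now bears a formal positive charge, and a C6 with no hydrogen and a formal negative charge. The two barriers told here count from the minimum at the reactant end of the path; in this class one molecule passes through the saddle point; all at B3LYP-D3(BJ)/def2-SVP, geometries and harmonic frequencies too, as an ideal gas at 298.15 K and 1 atm. To reach a free energy of activation the electronic barrier is corrected for zero-point energy, for thermal enthalpy and, through minus the temperature times its change, for entropy. In electronic energy the barrier is 70.1 kcal/mol, in free energy 66.7 kcal/mol: this step's correction comes to -3.4 kcal/mol. In the 197 steps counted for this class the median correction is -3.7 kcal/mol, four in five from -4.4 kcal/mol to -3.0 kcal/mol; this step's correction lies inside that range. On a further step of the class take 3.7 kcal/mol off the electronic barrier and keep a margin of 0.7 kcal/mol: that held in at least four of five counted steps. Here: 70.1 kcal/mol less 3.7 kcal/mol leaves 66.4 kcal/mol, against 66.7 kcal/mol computed: 0.3 kcal/mol apart, inside the margin.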